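Start with what hangs on the reacting atoms in `CC(=O)[C:1]#[N+:2][O-:6].C[C:9]#[C:3]C1OCCO1>>CC(=O)[c:1]1[n:2][o:6][c:3](C2OCCO2)[c:9]1C`: C1 carries an acetyl group, C9 a methyl group, and C3 a five-membered ring with two oxygens, bound through the carbon that stands between those oxygens. The step drawn here, read from left to right, is a 1,3-dipolar cycloaddition of a nitrile oxide to an alkyne. The nitrile oxide is `CC(=O)[C:1]#[N+:2][O-:6]`: C1 is triply bonded to N2, N2 carries the positive formal charge and O6 the negative one. The alkyne is `C[C:9]#[C:3]C1OCCO1`, with C9 triply bonded to C3 and no hydrogen on either carbon. Two bonds form. C1-C9 joins the acetyl-bearing carbon to the methyl-bearing one, and O6-C3 joins the oxygen of the dipole to the carbon that carries the two-oxygen ring. C1-N2 and C9-C3 each give up their triple bond and stand as ring bonds in the product. What is new in `CC(=O)[c:1]1[n:2][o:6][c:3](C2OCCO2)[c:9]1C` is an isoxazole ring of five atoms, in which N2 and O6 are uncharged and bear nothing beyond their ring bonds. Geometries from B3LYP-D3(BJ)/def2-SVP; on them electronic energies in the gas phase, barriers from the complex of the two partners. 19.4 kcal/mol at B3LYP-D3(BJ)/def2-SVP, 19.2 kcal/mol at B3LYP-D3(BJ)/def2-TZVP: this step's barrier moves by -0.2 kcal/mol between the two. Computed alike, 37 steps of its class show a median move of +0.3 kcal/mol; between -0.3 kcal/mol and +0.9 kcal/mol fall eight of ten moves: this step lies inside that span. In the median the class hardly moves, by +0.3 kcal/mol: what matters is the allowance; on a next step computed alike the B3LYP-D3(BJ)/def2-SVP barrier and the class's median together estimate the barrier that B3LYP-D3(BJ)/def2-TZVP would give, allowance 0.6 kcal/mol: eight of ten or more of the counted steps lay inside. Before anything is added, this step's two barriers stand 0.2 kcal/mol apart; the sum with the median is 19.7 kcal/mol, 0.5 kcal/mol the distance left: within the allowance; on this step the median added makes the miss larger, not smaller. This step belongs to the 37 steps counted.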